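The step `CC[c:5]1o[cH:6][cH:7][cH:3]1.Clc1ccccc1[CH:2]=[O:8]>>CC[C@@:5]12O[C@@H:6]([CH:7]=[CH:3]1)[C@H:2](c1ccccc1Cl)[O:8]2` asks for two new bonds, C6-C2 and C5-O8, and no bond is broken outright. As drawn, from left to right, this step is a hetero-Diels-Alder reaction of a diene with a heterodienophile. The five-membered ring of `CC[c:5]1[cH:3][cH:7][cH:6]o1` carries the ethyl group on C5, and C6 is the other ring carbon bonded to the ring oxygen. In `[O:8]=[CH:2]c1ccccc1Cl`, C2 bears the chlorophenyl group and is double-bonded to O8. On the way to `CC[C@:5]12[CH:3]=[CH:7][C@H:6](O1)[C@H:2](c1ccccc1Cl)[O:8]2`, C2-O8 drops to a single bond, as do C6-C7 and C3-C5, while C7-C3 rises to a double bond. In that product the ring oxygen bridges C5 and C6.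

At the saddle point the reacting atoms form a ring of six atoms, and the shape is exo. This saddle point and the minima on both sides were optimised at B3LYP-D3(BJ)/def2-SVP, and each other level is a single point on those geometries. How high is the barrier at each level? How far do the levels differ for this one saddle point?

The level is B3LYP-D3(BJ)/def2-SVP in the gas phase, the energies are given in electronic energy and a barrier is counted from the separated molecules, unless something else is named. For the saddle point itself the calculation arrives at a barrier that comes to 19.3 kcal/mol in electronic energy above the separated molecules at B3LYP-D3(BJ)/def2-SVP in the gas phase. A first single point on these structures yields a barrier that comes to 27.8 kcal/mol in electronic energy above the separated molecules at B3LYP/def2-SVP//B3LYP-D3(BJ)/def2-SVP in the gas phase. The second brings a barrier that comes to 19.9 kcal/mol in electronic energy above the separated molecules at ωB97X-D/def2-SVP//B3LYP-D3(BJ)/def2-SVP in the gas phase. The third comes with a barrier that comes to 17.6 kcal/mol in electronic energy above the separated molecules at PBE0-D3(BJ)/def2-TZVP//B3LYP-D3(BJ)/def2-SVP in the gas phase. The fourth carries a barrier that comes to 19.4 kcal/mol in electronic energy above the separated molecules at ωB97M-V/def2-TZVP//B3LYP-D3(BJ)/def2-SVP in the gas phase.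

Now the two ends of the step. For the minima behind the saddle point and in front of it, the calculation reports a reaction energy of 4.5 kcal/mol in electronic energy between the separate, relaxed molecules of the two sides at B3LYP-D3(BJ)/def2-SVP in the gas phase. The first single point yields a reaction energy of 13.2 kcal/mol in electronic energy between the separate, relaxed molecules of the two sides at B3LYP/def2-SVP//B3LYP-D3(BJ)/def2-SVP in the gas phase. The second brings a reaction energy of -0.2 kcal/mol in electronic energy between the separate, relaxed molecules of the two sides at ωB97X-D/def2-SVP//B3LYP-D3(BJ)/def2-SVP in the gas phase. The third comes with a reaction energy of -0.4 kcal/mol in electronic energy between the separate, relaxed molecules of the two sides at PBE0-D3(BJ)/def2-TZVP//B3LYP-D3(BJ)/def2-SVP in the gas phase. The fourth carries a reaction energy of -1.3 kcal/mol in electronic energy between the separate, relaxed molecules of the two sides at ωB97M-V/def2-TZVP//B3LYP-D3(BJ)/def2-SVP in the gas phase.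

How far does each single point stand from the level of the geometry? For the dispersion term, at B3LYP-D3(BJ)/def2-SVP, in electronic energy, the D3(BJ) dispersion term lowers the barrier, counted from the separated molecules, by 8.5 kcal/mol. For the second single point, in electronic energy in the gas phase, the change from B3LYP-D3(BJ)/def2-SVP to ωB97X-D/def2-SVP//B3LYP-D3(BJ)/def2-SVP moves the barrier, counted from the separated molecules, by 0.6 kcal/mol: the two values count as about the same. With the third, in electronic energy in the gas phase, the change from B3LYP-D3(BJ)/def2-SVP to PBE0-D3(BJ)/def2-TZVP//B3LYP-D3(BJ)/def2-SVP lowers the barrier, counted from the separated molecules, by 1.7 kcal/mol. And with the fourth, in electronic energy in the gas phase, the change from B3LYP-D3(BJ)/def2-SVP to ωB97M-V/def2-TZVP//B3LYP-D3(BJ)/def2-SVP moves the barrier, counted from the separated molecules, by 0.1 kcal/mol: the two values count as about the same.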